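Groups first, read off the drawing: `O=[C:11]1[O:4][C@@H:9]2[CH:3]=[CH:6][C@@:2]1(C(F)(F)F)[CH:8]=[C:1]2c1ccco1>>O=[C:11]=[O:4].FC(F)(F)[c:2]1[cH:6][cH:3][cH:9][c:1](-c2ccco2)[cH:8]1`. The reactant is a single molecule, a lactone. C2 has no hydrogen: it carries the trifluoromethyl group and is joined to the carbonyl carbon C11, to C6 and to C8. C9 carries one hydrogen and is joined to the ring oxygen O4, to C3 and to C1. C1 sits next to C9 and holds a furyl group, attached through the furan carbon beside the furan oxygen. C1 is doubly bonded to C8, a plain ring CH that is the other neighbour of C2 on this side. The second carbon-carbon double bond joins C3 and C6, two more CH carbons. C2 and C9 are linked by three paths: through C11 and O4, through C6 and C3, and through C8 and C1. C11 also holds the carbonyl oxygen. In this step C2-C11 and C9-O4 break, and the unit of C11 with its two oxygens leaves as carbon dioxide, in which O4-C11 rises to a double bond. What is new in the other product is the benzene ring through C2, C6, C3, C9, C1 and C8, where C2 now bears just the trifluoromethyl group and C9 just its hydrogen.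

For this reaction's class there is a card (a summary in numbers, counted over reactions of one class), made from 30 reactions that we computed ourselves; as drawn, each is a retro-Diels-Alder loss of carbon dioxide from the bicyclic adduct of a 2-pyrone and an alkyne; they all start from the adduct of a 2-pyrone with one group at position 3, and a terminal alkyne; they have 16 to 22 non-hydrogen atoms in all. The setting: electronic energy, ωB97M-V/def2-TZVP//B3LYP-D3(BJ)/def2-SVP, the gas phase; a barrier is measured from the minimum at the reactant end of the path. On the card the middle eight tenths of the barriers run from 17.3 kcal/mol to 20.0 kcal/mol, around a median of 18.9 kcal/mol. Tried on its own members, each left out in turn, the median of the others misses the calculated barrier by 0.7 kcal/mol on the mean; 97% of these estimates lie within two kcal/mol. For this reaction the estimate, the median of the other members, is 18.8 kcal/mol. The barrier that the calculation finds for this reaction is 20.3 kcal/mol. Of the card's barriers eight in ten fill a range, and this one lies over its upper end. The estimate missed by 1.5 kcal/mol, too low; that is larger than the card's mean error of 0.7 kcal/mol. At the saddle point, C2-C11 spans 1.76 Å to 1.84 Å over the card's middle eight tenths, is estimated at 1.79 Å and calculated at 1.81 Å; C9-O4 spans 1.86 Å to 1.92 Å over the card's middle eight tenths, is estimated at 1.90 Å and calculated at 1.90 Å.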